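Start with the drawing: `C[Si](C)(C)[C:4](=[O:5])[CH:9]=[C:3]=[O:7].CO[C:2]#[CH:1]>>CO[c:2]1[o:5][c:4]([Si](C)(C)C)[cH:9][c:3](=[O:7])[cH:1]1`. The trimethylsilyl group sits on C4, and the methoxy group sits on C2 of the alkyne. In the other member, `Fc1c(F)c(F)c([C:4]([CH:9]=[C:3]=[O:7])=[O:5])c(F)c1F.CO[C:2]#[CH:1]>>CO[c:2]1[o:5][c:4](-c2c(F)c(F)c(F)c(F)c2F)[cH:9][c:3](=[O:7])[cH:1]1`, the same atom carries a pentafluorophenyl group. Nothing else differs. Two bonds form, O5-C2 and C3-C1. C4 gains no new bond. Its neighbour O5 is a reacting atom, so the varied group stands one atom away from the action.

From these structures alone the forecaster reasoned that the methoxy group would make the alkyne the electron-rich partner. It reasoned that the rate would then hang on how low the acceptor orbital of the other molecule sat and on how well charge near the oxygen end was stabilised. A pentafluorophenyl group on C4 should lower that orbital and stabilise that charge. A trimethylsilyl group should do the opposite, with electropositive silicon expected to push electron density onto C4. The forecaster thought its methyls would also sit close to the path by which C2 must reach O5. The forecaster concluded that the pentafluorophenyl member would have the lower barrier and guessed a size for the gap.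

Unless something else is named, an energy here is an electronic energy at ωB97M-V/def2-TZVP on geometries from B3LYP-D3(BJ)/def2-SVP in the gas phase, and a barrier is counted from the separated molecules. On the ordering of the pair, the blind forecast that the pentafluorophenyl member would have the lower barrier holds: the barrier in electronic energy above the separated molecules at ωB97M-V/def2-TZVP//B3LYP-D3(BJ)/def2-SVP in the gas phase for the pentafluorophenyl member, 7.7 kcal/mol, is lower than that for the trimethylsilyl member, 10.4 kcal/mol. The blind forecast of 3.0 kcal/mol for the gap by which the pentafluorophenyl member would lie below the other, both barriers taken in electronic energy above the separated molecules at ωB97M-V/def2-TZVP//B3LYP-D3(BJ)/def2-SVP in the gas phase, came out 0.3 kcal/mol too large, which counts as a hit. Stated from one member to the other, the barrier in electronic energy above the separated molecules at ωB97M-V/def2-TZVP//B3LYP-D3(BJ)/def2-SVP in the gas phase of the trimethylsilyl member lies 2.7 kcal/mol above that of the pentafluorophenyl member.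

Now the transition states, one new bond at a time. The varied group stands on the neighbour of O5. The next bond to ask about is O5-C2. O5-C2 at the transition state of the pentafluorophenyl member, 2.68 Å, is longer than that bond at the transition state of the trimethylsilyl member, 2.63 Å. Then the other new bond, C3-C1, with a C3-C1 distance of 2.15 Å at the transition state of the pentafluorophenyl member against a C3-C1 distance of 2.12 Å at the transition state of the trimethylsilyl member.

For what comes next, bond orders are Wiberg bond orders in the IAO basis, at B3LYP-D3(BJ)/def2-SVP. Within each member, C3-C1 is further along than O5-C2 at the transition state of the pentafluorophenyl member, and C3-C1 is further along than O5-C2 at the transition state of the trimethylsilyl member. Side by side, the two members are about the same in the share of its change in bond order that O5-C2 has made and the share of its change in bond order that C3-C1 has made, all at the transition state. As for the place on the path, the transition state is early in both members.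

Where the step ends is worth a note too: the reaction energy in electronic energy between the separate, relaxed molecules of the two sides at ωB97M-V/def2-TZVP//B3LYP-D3(BJ)/def2-SVP in the gas phase for the trimethylsilyl member, -74.7 kcal/mol, is lower than that for the pentafluorophenyl member, -71.3 kcal/mol. Last check, with the method that made the geometries: the barrier in electronic energy above the separated molecules at B3LYP-D3(BJ)/def2-SVP in the gas phase for the pentafluorophenyl member, 1.2 kcal/mol, is lower than that for the trimethylsilyl member, 3.1 kcal/mol.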